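The reactant end of the path holds the two molecules on the left of this scheme, with every bond as drawn there: `CCC/[C:5](C)=[S+:8]/[O-:2].C1COC([C:7]#[CH:1])O1>>CCC[C@:5]1(C)[S:8][O:2][C:7](C2OCCO2)=[CH:1]1`. The step drawn here, read from left to right, is a 1,3-dipolar cycloaddition of a sulfine (a thiocarbonyl oxide) to an alkyne.

In the sulfine, C5 carries a methyl group and a propyl group and is doubly bonded to S8. S8 bears the formal positive charge and is singly bonded to O2, which bears the formal negative charge. In the alkyne, C7 and C1 share a triple bond; C7 carries a five-membered ring with two oxygen atoms, and C1 carries a hydrogen atom. Two bonds form, C5-C1 and O2-C7, and a new ring of five atoms closes, running C5, S8, O2, C7, C1. C5-S8 drops to a single bond. C1-C7, triple in the alkyne, is a double bond in the ring. S8-O2 is drawn single on both sides. The formal charges on S8 and O2 are gone in the product, where C5 carries four different neighbours: the methyl group, the propyl group, S8 and C1.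

The drawing gives the connectivity at the two ends of the path. What it leaves open is the position of the transition state and the height of the barrier, and these belong to the calculation. Throughout, the level is B3LYP-D3(BJ)/def2-SVP in the gas phase and the energies are given in electronic energy, unless something else is named; a barrier is counted from the complex of the two partners. As for the measure of bonding, the bond orders are of Wiberg's kind, in the IAO basis.

How far apart are C5 and C1, and O2 and C7, near the start of the stretch in which the bonds change? 2% into the stretch of the path in which the bonds change, the electronic energy at B3LYP-D3(BJ)/def2-SVP in the gas phase stands at 13.3 kcal/mol above the complex of the two partners; C5-C1 is 2.63 Å long (bond order 0.06), O2-C7 is 2.53 Å long (0.06).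

Where does the transition state lie? The transition state lies at 36% of the stretch of the path in which the bonds change. Judged by how far the bond changes have come, the transition state is early.

How high is the barrier? The calculation gives a 21.5 kcal/mol barrier in electronic energy above the complex of the two partners at B3LYP-D3(BJ)/def2-SVP in the gas phase. Beside that stands a 27.0 kcal/mol barrier in electronic energy above the complex of the two partners at ωB97M-V/def2-TZVP//B3LYP-D3(BJ)/def2-SVP in the gas phase. Along the path the bonds change in one stage.

Now C5-C1 and O2-C7 once more, this time in the closing part of the stretch. 99% into the stretch of the path in which the bonds change, the electronic energy at B3LYP-D3(BJ)/def2-SVP in the gas phase stands at 34.6 kcal/mol below the complex of the two partners; C5-C1 is 1.59 Å long (bond order 0.96), O2-C7 is 1.42 Å long (0.99). At 99% of that stretch the path is not yet at its end: the energy there lies 19.3 kcal/mol above the minimum at the product end of the path. The step has a reaction energy of -53.9 kcal/mol in electronic energy between the minima at the two ends of the path at B3LYP-D3(BJ)/def2-SVP in the gas phase. The def2-SVP basis is too small for the bonds of oxidised sulfur. B3LYP-D3(BJ)/def2-SVP puts this step's reaction energy too low: on the same geometries ωB97M-V/def2-TZVP gives -45.6 kcal/mol.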